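Two groups are in question here, and both sit on one ring atom. The bromo member is drawn as `Br[c:9]1[n:8][n:6][cH:5][n:11][n:1]1.C[C:2]#[CH:10]>>C[C:2]1=[CH:10][C@H:5]2[N:6]=[N:8][C@:9]1(Br)[N:1]=[N:11]2`. The tert-butyl member starts from `CC(C)(C)[c:9]1[n:8][n:6][cH:5][n:11][n:1]1` and meets the same alkyne, `[CH:10]#[C:2]C`. In each ring C9 carries the group that varies, C5 carries a hydrogen, and four nitrogens fill the other ring positions. On the alkyne, C2 bears the methyl group and C10 a hydrogen. Two bonds form, C9-C2 and C5-C10. The varied group therefore stands directly on an atom that gains a bond, and the partner at that atom is the methyl-bearing end of the alkyne.

The forecaster reasoned that bromine would pull electron density out of the ring and lower its empty orbital. It expected the tert-butyl group to release electron density and raise that orbital. It also expected the methyl groups of the tert-butyl group and the methyl on C2 to be pushed toward one another as the new bond at C9 formed. The forecaster concluded that the two effects would add, and that the bromo member would have the lower barrier by a gap that it named.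

The setting, unless another is named: electronic energy, ωB97M-V/def2-TZVP//B3LYP-D3(BJ)/def2-SVP, the gas phase, with a barrier measured from the separated molecules. The blind forecast that the bromo member would have the lower barrier holds: the barrier in electronic energy above the separated molecules at ωB97M-V/def2-TZVP//B3LYP-D3(BJ)/def2-SVP in the gas phase for the bromo member, 18.0 kcal/mol, is lower than that for the tert-butyl member, 24.4 kcal/mol. As for the size of the separation, the blind forecast of 4.0 kcal/mol for the gap by which the bromo member would lie below the other, both barriers taken in electronic energy above the separated molecules at ωB97M-V/def2-TZVP//B3LYP-D3(BJ)/def2-SVP in the gas phase, came out 2.4 kcal/mol too small. In the calculation, the barrier in electronic energy above the separated molecules at ωB97M-V/def2-TZVP//B3LYP-D3(BJ)/def2-SVP in the gas phase of the tert-butyl member lies 6.4 kcal/mol above that of the bromo member.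

The transition states come next. Bond orders are Wiberg bond orders in the IAO basis and charges are IAO charges, at B3LYP-D3(BJ)/def2-SVP. The transition state is early in both members. The varied group stands on C9. The bond to ask about next is C9-C2, then its partner C5-C10 at the ring carbon that carries hydrogen. At the transition state of the bromo member, C5-C10 is further along than C9-C2. Turning to the other group, C5-C10 is further along than C9-C2 at the transition state of the tert-butyl member. Read across the two members, the two members are about the same in the share of its change in bond order that C9-C2 has made, the share of its change in bond order that C5-C10 has made, the charge on C5 and the charge on C10, all at the transition state.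

The two ends of the bond at the varied group remain. On the ring side of C9-C2, the charge on C9 at the transition state of the tert-butyl member, 0.16 e, is more positive than that at the transition state of the bromo member, 0.08 e. On the alkyne side of that bond, the charge on C2 at the transition state of the bromo member, 0.05 e, is more positive than that at the transition state of the tert-butyl member, 0.02 e.

In the drawn products, N1-N11 and N8-N6 rise to double bonds, and C2-C10 drops from a triple to a double bond. Both members close to a bicycle with C9 and C5 as bridgeheads, `CC1=C[C@H]2N=N[C@]1(Br)N=N2` for the bromo member and `CC1=C[C@H]2N=N[C@]1(C(C)(C)C)N=N2` for the tert-butyl member. Where the step ends, the reaction energy in electronic energy between the separate, relaxed molecules of the two sides at ωB97M-V/def2-TZVP//B3LYP-D3(BJ)/def2-SVP in the gas phase for the bromo member, -40.1 kcal/mol, is lower than that for the tert-butyl member, -35.3 kcal/mol. The last comparison returns to the barriers: the barrier in electronic energy above the separated molecules at B3LYP-D3(BJ)/def2-SVP in the gas phase for the bromo member, 13.3 kcal/mol, is lower than that for the tert-butyl member, 19.2 kcal/mol.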